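`COC(OC)c1cccc[c:5]1[N+:2]#[C-:7]`

Take the bonds that have to be made and broken, C5-C7 to be made and C5-N2 to be broken, in this reaction: `COC(OC)c1cccc[c:5]1[N+:2]#[C-:7]>>COC(OC)c1cccc[c:5]1[C:7]#[N:2]`. As drawn, from left to right, this step is a rearrangement of an isocyanide to a nitrile.

What is the reactant? It is a benzene ring of six carbon atoms with two substituents on neighbouring ring carbons. One of these ring carbons, C5, carries the isocyano group through N2. The ring carbon next to C5 carries a dimethoxymethyl group: a single carbon that bears one hydrogen and two methoxy groups.

Where do the formal charges stand? N2 carries a plus and C7 a minus, and a triple bond joins these two atoms. N2 has two neighbours, C5 and C7. C7 is the terminal atom of the group and has N2 as its one neighbour. What else sits at the reacting atoms? C5 has its two ring neighbours, and none of the three reacting atoms bears a hydrogen. The dimethoxymethyl group stands on the ring carbon beside C5, and its bonds are the same on both sides of the arrow.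

What has to change between the labelled atoms? C5-N2 breaks and C5-C7 forms, both in the same step. The triple bond between N2 and C7 stands on both sides as drawn.

What is new in the product? C5 now bears C7, C7 bears the ring and the triple bond to N2, and N2 is the terminal atom. The formal charges are gone, and the ring carries a cyano group beside the dimethoxymethyl group.

Counted from the reactant at its lowest located minimum: electronic energies, gas phase, geometries from B3LYP-D3(BJ)/def2-SVP throughout. This step's barrier reads 41.8 kcal/mol at B3LYP-D3(BJ)/def2-SVP and 36.8 kcal/mol at ωB97M-V/def2-TZVP, a move by -5.0 kcal/mol. Among the 192 steps of its class computed alike the median move is -5.0 kcal/mol; between -5.7 kcal/mol and -4.8 kcal/mol lie eight of ten: this step lies inside that span. Add the class's median to a barrier at B3LYP-D3(BJ)/def2-SVP: in eight of ten or more of these steps the sum lay within 0.7 kcal/mol of the barrier at ωB97M-V/def2-TZVP; on a next step of the class allow for as much. On this step itself 41.8 kcal/mol with the median added gives 36.8 kcal/mol, 0.0 kcal/mol from the 36.8 kcal/mol at ωB97M-V/def2-TZVP: within that allowance.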